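Start with the groups on the reacting atoms. In `C/[N+:6]([CH2-:9])=[CH:5]\c1ccc(F)cc1`, N6 carries a methyl group, a formal positive charge and a double bond to C5. C5 bears a fluorophenyl ring and one hydrogen. On the other side of N6 stands C9, a bare methylene end with a formal negative charge. In `FC[C:8]#[CH:1]`, a triple bond joins C1, which bears only a hydrogen, to C8, which bears the fluoromethyl group.

Which carbon meets which? C5 is the substituted carbon of the first molecule, and it can bond to either end of the triple bond. On the substituted carbon at unsubstituted carbon path, `C/[N+:6]([CH2-:9])=[CH:5]\c1ccc(F)cc1.FC[C:8]#[CH:1]>>C[N:6]1[CH2:9][C:8](CF)=[CH:1][C@@H:5]1c1ccc(F)cc1`, C5-C1 and C9-C8 form. On the substituted carbon at substituted carbon path, `C/[N+:6]([CH2-:9])=[CH:5]\c1ccc(F)cc1.FC[C:8]#[CH:1]>>C[N:6]1[CH2:9][CH:1]=[C:8](CF)[C@@H:5]1c1ccc(F)cc1`, C5-C8 and C9-C1 form. Each path closes a five-membered ring, and in each C5-N6 drops to a single bond and C1-C8 drops to a double bond.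

The forecaster reasoned that the filled frontier orbital would spread into the ring through C5 and leave its larger lobe on C9. It reasoned that the fluoromethyl group would pull density inductively and leave the larger empty lobe on C1. The best overlap should then join C9 to C1 and C5 to C8. The forecaster expected some repulsion between the ring on C5 and the fluoromethyl group on C8 on that same path. The forecaster judged that the orbital preference would outweigh this repulsion. The forecaster expected that the substituted carbon at substituted carbon path would have the lower barrier.

Here the level is ωB97M-V/def2-TZVP//B3LYP-D3(BJ)/def2-SVP in the gas phase, energies are told in electronic energy and a barrier is measured from the separated molecules, save where something else is named. The blind forecast that the substituted carbon at substituted carbon path would have the lower barrier does not hold: the barrier in electronic energy above the separated molecules at ωB97M-V/def2-TZVP//B3LYP-D3(BJ)/def2-SVP in the gas phase on the substituted carbon at substituted carbon path, -4.2 kcal/mol, and that on the substituted carbon at unsubstituted carbon path, -4.3 kcal/mol, are about the same.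

How do the two paths compare once the barriers stand side by side? The barrier in electronic energy above the separated molecules at ωB97M-V/def2-TZVP//B3LYP-D3(BJ)/def2-SVP in the gas phase of the substituted carbon at unsubstituted carbon path and that of the substituted carbon at substituted carbon path lie 0.1 kcal/mol apart, which counts as about the same. The substituted carbon at unsubstituted carbon path and the substituted carbon at substituted carbon path lie too close to name a winner.

What do the two transition states look like? In each, the reacting atoms form a ring of five atoms. Charges are IAO charges and bond orders are Wiberg bond orders in the IAO basis, at B3LYP-D3(BJ)/def2-SVP. As for the position along the path, the transition state is early in both paths. The mean share of their change in bond order that the two forming bonds have made at the transition state of the substituted carbon at substituted carbon path, 15%, and that at the transition state of the substituted carbon at unsubstituted carbon path, 16%, are about the same.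

Do the two new bonds of a path keep pace with each other? The synchronicity at the transition state of the substituted carbon at unsubstituted carbon path, 0.96, is larger than that at the transition state of the substituted carbon at substituted carbon path, 0.82. Looking at the individual bonds, at the transition state of the substituted carbon at unsubstituted carbon path, C5-C1 and C9-C8 are about equally far along.

How is charge spread over the two carbon ends of the first molecule? At the methylene end, the charge on C9 at the transition state of the substituted carbon at substituted carbon path, -0.28 e, is more positive than that at the transition state of the substituted carbon at unsubstituted carbon path, -0.31 e. C5, the carbon with the ring, shows a charge of -0.13 e on C5 at the transition state of the substituted carbon at unsubstituted carbon path and a charge of -0.15 e on C5 at the transition state of the substituted carbon at substituted carbon path.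

The products are `C[N:6]1[CH2:9][C:8](CF)=[CH:1][C@@H:5]1c1ccc(F)cc1` and `C[N:6]1[CH2:9][CH:1]=[C:8](CF)[C@@H:5]1c1ccc(F)cc1`. The two rings differ in the neighbour of the carbon with the fluoromethyl group: C8 is bonded to C9 in the one and to C5 in the other. For these two products, the reaction energy in electronic energy between the separate, relaxed molecules of the two sides at ωB97M-V/def2-TZVP//B3LYP-D3(BJ)/def2-SVP in the gas phase on the substituted carbon at substituted carbon path, -93.3 kcal/mol, is lower than that on the substituted carbon at unsubstituted carbon path, -92.0 kcal/mol.

One pair of barriers remains: the barrier in electronic energy above the separated molecules at B3LYP-D3(BJ)/def2-SVP in the gas phase on the substituted carbon at substituted carbon path, -6.0 kcal/mol, and that on the substituted carbon at unsubstituted carbon path, -5.4 kcal/mol, are about the same.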